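Bonds to make and break in `[CH3:8][OH:4].COC[C:1](C(C)C)=[O:2]>>[CH2:8]=[O:4].COC[C@@H:1](C(C)C)[OH:2]`: H8-C1 and H4-O2 form, H8-C8 and O4-H4 break. The step drawn here, read from left to right, is an uncatalysed transfer of two hydrogens from an alcohol to a carbonyl group. The alcohol is methanol, `[CH3:8][OH:4]`: C8 is its methyl carbon, O4 its oxygen, H4 the hydrogen on O4, and H8 one of the three hydrogens on C8. The carbonyl partner is the ketone `COC[C:1](=[O:2])C(C)C`, with C1 as the carbonyl carbon and O2 as its oxygen. C1 carries an isopropyl group and a methoxymethyl group. H8 passes from C8 to C1, and H4 passes from O4 to O2. Stripped of these two hydrogens, methanol becomes formaldehyde, `[CH2:8]=[O:4]`, and C8-O4 rises to a double bond. On the ketone, C1-O2 drops to a single bond, which gives the alcohol `COC[C@H:1]([OH:2])C(C)C`. In this product C1 bears four different groups: the former H8, the hydroxyl group made of O2 and the former H4, the isopropyl group and the methoxymethyl group. The drawing specifies one configuration at C1. No structure was relaxed in a solvent model: each such model acts on the gas-phase geometries as they are; all barriers rest on electronic energies from B3LYP-D3(BJ)/def2-SVP; each barrier stands above the separated molecules. From the gas phase to a conductor-like polarizable continuum model of acetonitrile this step's barrier goes from 21.5 kcal/mol to 23.9 kcal/mol: the change of medium shifts the barrier by +2.4 kcal/mol. Looking at all 249 counted steps of this class, the same change of medium shifts the barrier by +2.4 kcal/mol in the median, and by +1.7 kcal/mol to +3.0 kcal/mol in eight of ten; this step belongs to those counted and lies within that span. For a further step that belongs to this class, the estimate of the barrier in the conductor-like model of acetonitrile is the value in the gas phase plus 2.4 kcal/mol, in most cases within 0.7 kcal/mol (so far does the span reach from its median); the margin is as wide as the shift scatters in the class and says nothing of a model's accuracy. Put to this step, the rule gives 21.5 kcal/mol plus 2.4 kcal/mol, or 23.9 kcal/mol: to the tenth the barrier computed in the conductor-like model of acetonitrile; the barrier in the gas phase, left as it is, lies 2.4 kcal/mol from the value computed in the conductor-like model of acetonitrile.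

How often such an estimate holds was counted on some computed cases of the class; for further cases it may hold less often.

With the geometries unchanged, a better level, ωB97M-V/def2-TZVP, gives this step a gas-phase barrier of 30.2 kcal/mol.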